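The question is which bonds change in `COC(OC)[C@@:6]1(F)[CH:8]=[CH:5][C:9]1=O>>COC(OC)/[C:6](F)=[CH:8]/[CH:5]=[C:9]=O` and what barrier this step has.

C6 carries a fluorine atom and a dimethoxymethyl group, whose central carbon bears one hydrogen and two methoxy groups. As drawn, C6 is a stereocentre. On one side C6 is bonded to C9, the carbonyl carbon, which bears its oxygen and no hydrogen. On the other side it is bonded to C8, which bears one hydrogen. C5 also bears one hydrogen and links C8 to C9. These four carbons make up the four-membered ring of `COC(OC)[C@@]1(F)C=CC1=O`, which holds one carbon-carbon double bond and one ketone carbonyl. As drawn, from left to right, this step is an electrocyclic ring opening of a cyclobutenone to a vinylketene.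

C9-C6 breaks: this is the ring bond between the carbonyl carbon and the carbon that bears fluorine. It is the one bond lost in this step, and no bond forms. Three other bonds change their order. C5-C8, the double bond of the ring, drops to a single bond. C8-C6 rises to a double bond. C9-C5 rises to a double bond. The carbon-fluorine bond, the bonds of the dimethoxymethyl group and the carbonyl bond stay in place as drawn.

The product `COC(OC)/[C:6](F)=[CH:8]/[CH:5]=[C:9]=O` is an open chain. C6 now bears fluorine, the dimethoxymethyl group and a double bond to C8, and it is no longer a stereocentre; that new double bond is drawn with a defined geometry. C9 now stands at the end of the chain with two double bonds, one to C5 and one to its oxygen. C5 and C8 keep one hydrogen each.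

Geometries from B3LYP-D3(BJ)/def2-SVP; on them electronic energies in the gas phase, barriers from the reactant at its lowest located minimum. 33.5 kcal/mol at B3LYP-D3(BJ)/def2-SVP, 32.0 kcal/mol at B3LYP-D3(BJ)/def2-TZVP: this step's barrier moves by -1.5 kcal/mol between the two. The class's own record, 578 steps computed alike: a median move of -1.3 kcal/mol, eight of ten from -2.1 kcal/mol to -0.7 kcal/mol: this step lies inside that span. A next step of this class computed alike: its barrier at B3LYP-D3(BJ)/def2-SVP plus the class's median, give or take 0.8 kcal/mol, is what to expect at B3LYP-D3(BJ)/def2-TZVP: it held in eight of ten or more of these steps. This step's own sum, 32.2 kcal/mol, misses its barrier at B3LYP-D3(BJ)/def2-TZVP by 0.2 kcal/mol: within the allowance.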